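The drawing of `C/[CH:6]=[CH:4]/[CH2:7][O:9]/[CH:8]=[CH:1]/c1ccc(Br)cc1` puts a methyl group on C6 and a para-bromophenyl group on C1. C6 is doubly bonded to C4, and C4 is joined to C7, the methylene carbon that carries O9. Beyond O9 stands C8, doubly bonded to C1. Read along the chain, C1, C8, O9, C7, C4 and C6 are six atoms in a row, with the aryl group at one end and the methyl group at the other. Both double bonds are drawn trans.

What must happen to these atoms? The two ends of the row meet. The reaction as drawn is `C/[CH:6]=[CH:4]/[CH2:7][O:9]/[CH:8]=[CH:1]/c1ccc(Br)cc1>>C[C@H:6]([CH:4]=[CH2:7])[C@@H:1](c1ccc(Br)cc1)[CH:8]=[O:9]`. C1-C6 forms and O9-C7 breaks, while C8-O9 and C7-C4 each rise to a double bond, and C1-C8 and C4-C6 each drop to a single bond. The aryl group then stands on C1 beside the new aldehyde group at C8, and the methyl group on C6 beside a terminal vinyl group.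

Is there only one way to bring the ends together? The bonds are the same on both paths, and the paths go by two names. The reacting atoms form a ring of six atoms at the transition state; on one path that ring lies roughly as in the boat form of cyclohexane, on the other as in the chair form. The boat path leads to `[CH2:7]=[CH:4][C@@H:6](C)[C@H:1]([CH:8]=[O:9])c1ccc(Br)cc1`, the chair path to `[CH2:7]=[CH:4][C@H:6](C)[C@H:1]([CH:8]=[O:9])c1ccc(Br)cc1`. These two aldehydes differ in the configuration drawn at C6.

What should the fork look like from the structures alone? The forecaster reasoned that the chair would be the natural low-energy arrangement for a six-membered array of this kind. It thought that the chair would keep the two partial bonds staggered and the methyl and aryl groups pseudo-equatorial. The forecaster expected that a boat would force the two fragments to eclipse. It reasoned that the aryl group on C1 would be pushed toward the methyl group on C6 in the boat. The forecaster judged that the aryl group would do little to tell the two apart electronically. The forecaster expected that the chair path would have the lower barrier, and it guessed a size for the gap between the two.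

Unless something else is named, an energy here is an electronic energy at ωB97M-V/def2-TZVP on geometries from B3LYP-D3(BJ)/def2-SVP in the gas phase and a barrier is counted from the reactant at its lowest located minimum. On the order of the two paths, the blind forecast that the chair path would have the lower barrier holds: the barrier in electronic energy above the reactant at its lowest located minimum at ωB97M-V/def2-TZVP//B3LYP-D3(BJ)/def2-SVP in the gas phase on the chair path, 30.2 kcal/mol, is lower than that on the boat path, 34.0 kcal/mol. The blind forecast of 4.0 kcal/mol for the gap by which the chair path would lie below the other, both barriers taken in electronic energy above the reactant at its lowest located minimum at ωB97M-V/def2-TZVP//B3LYP-D3(BJ)/def2-SVP in the gas phase, came out 0.2 kcal/mol too large, which counts as a hit.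

At the fork itself, the chair path is favoured over the boat path, of the paths computed. In numbers, the barrier in electronic energy above the reactant at its lowest located minimum at ωB97M-V/def2-TZVP//B3LYP-D3(BJ)/def2-SVP in the gas phase of the chair path lies 3.8 kcal/mol below that of the boat path.

What do the two saddle points look like? Turning to the bonds, the charges are IAO charges and the bond orders are of Wiberg's kind, in the IAO basis, at B3LYP-D3(BJ)/def2-SVP. Where do the two transition states stand between reactant and product? The transition state is central in both paths.

Which of the two changing bonds has gone the further way on each path? At the boat transition state, O9-C7 is further along than C1-C6, and at the chair transition state, C1-C6 is less advanced than O9-C7.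

Does the pace of the two bonds differ between the paths? The synchronicity at the chair transition state, 0.60, is larger than that at the boat transition state, 0.53.

And the overall share of bond change, and the charges on the atoms of those two bonds? The two paths are about the same in the mean share of their change in bond order that the two forming and breaking bonds have made, the charge on C1, the charge on O9, the charge on C7 and the charge on C6, all at the transition state.

Two questions remain. At the product end of each path, the reaction energy in electronic energy between the reactant and the product, each at its lowest located minimum at ωB97M-V/def2-TZVP//B3LYP-D3(BJ)/def2-SVP in the gas phase on the chair path, -13.8 kcal/mol, is lower than that on the boat path, -12.7 kcal/mol.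

How far does the gap hang on the level? The barrier in electronic energy above the reactant at its lowest located minimum at B3LYP-D3(BJ)/def2-SVP in the gas phase on the boat path, 26.9 kcal/mol, is higher than that on the chair path, 24.6 kcal/mol.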